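`CC(C)(C)[C:4](=O)[O:1]/[C:9](C)=[CH:3]\[C:5](C(F)(F)F)=[O:2]>>CC(C)(C)[C:4](=O)[O:2]/[C:5](C(F)(F)F)=[CH:3]\[C:9](C)=[O:1]`

`C/[C:9](=[CH:3]/[C:5](C(F)(F)F)=[O:2])[O:1][C:4](=O)c1c(F)c(F)c(F)c(F)c1F>>C[C:9](/[CH:3]=[C:5](/C(F)(F)F)[O:2][C:4](=O)c1c(F)c(F)c(F)c(F)c1F)=[O:1]`

Each of the two reactions drawn here, read from left to right, is a 1,5-shift of an acyl group between the two oxygens of an enol ester of a 1,3-dicarbonyl compound.

The tert-butyl member and the pentafluorophenyl member share the chain of five atoms O1, C9, C3, C5, O2. In each reactant, C9 carries a methyl group and O1, and a double bond joins it to C3, which bears one hydrogen. C5 carries a trifluoromethyl group and is a ketone carbon, doubly bonded to O2. O1 is the ester oxygen: it links C9 to the acyl carbon C4, which has its own carbonyl oxygen. The bond changes are the same in the two members: the new bond O2-C4 forms and O1-C4 breaks. In the same step, C9-O1 rises to a double bond, C3-C9 drops to a single bond, C5-C3 rises to a double bond and O2-C5 drops to a single bond. The one group that differs stands on C4. The tert-butyl member has there a quaternary carbon bearing three methyl groups; the pentafluorophenyl member has a six-membered carbon ring bearing five fluorine atoms. This group is bonded directly to C4, the atom that gains a bond to O2 and gives up its bond to O1. Each product is again an enol ester: O2 is now the ester oxygen, on the carbon that bears the trifluoromethyl group, and C9 is the carbonyl carbon of a methyl ketone.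

The zero of both barriers is the reactant at its lowest located minimum; the barriers are given at B3LYP-D3(BJ)/def2-SVP, in the gas phase, all of them; no structure is optimised anew for the other kind of energy: geometries and harmonic frequencies are those of B3LYP-D3(BJ)/def2-SVP; gaps of 1.0 kcal/mol or less are left uncalled; a free energy here means 298.15 K and an ideal gas at 1 atm for every molecule. In electronic energy, the tert-butyl member has a barrier of 12.2 kcal/mol and the pentafluorophenyl member one of 14.0 kcal/mol; between the two lies a gap of 1.8 kcal/mol, the tert-butyl member being the lower. In free energy the calculation gives 13.1 kcal/mol for the tert-butyl member and 13.7 kcal/mol for the pentafluorophenyl member: the two lie 0.6 kcal/mol apart, too close to call. The tert-butyl member's barrier moves by +0.9 kcal/mol from electronic energy to free energy, the pentafluorophenyl member's by -0.3 kcal/mol: the gap (the pentafluorophenyl member's barrier less the tert-butyl member's) goes from +1.8 kcal/mol to +0.6 kcal/mol and so moves by 1.2 kcal/mol. With 311 pairs of 235 reactions of this class counted, a single barrier moves by a median of 0.6 kcal/mol, the gap of a pair by a median of 0.4 kcal/mol, signs left aside; eight of ten gaps stay within 0.7 kcal/mol; the order that is called in electronic energy, in 175 pairs, stands in free energy in 148, is turned round in none and is too close to call in 27; the count takes in this pair too. For a further pair of this class, the gap in free energy is estimated as the gap in electronic energy, plus or minus 0.7 kcal/mol in eight cases of ten; the barriers themselves move somewhat further: 0.6 kcal/mol in the median against 0.4 kcal/mol, less than twice as far; the 0.7 kcal/mol comes from the spread of the gaps' moves and says nothing of the error of the harmonic treatment. With 1.2 kcal/mol, the move of this pair's gap lies beyond the allowance of 0.7 kcal/mol; the pair's order, called in electronic energy, comes too close to call in free energy.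

How often such an estimate holds was counted on some computed cases of the class; for further cases it may hold less often.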